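`[cH:4]1[c:6]([n:5]2c(c(c(N)[n:3]2)/N=N/c2ccc(cc2)Cl)nc1-c1ccc(c(Br)c1O)C)-[c:1]1[c:7]([CH3:8])nn([c:9]1[Cl:10])-c1ccccc1`

I begin with the neighbours of the bond C1-C6, the part that moves. Here is the whole molecule: `[cH:4]1[c:6]([n:5]2c(c(c(N)[n:3]2)/N=N/c2ccc(cc2)Cl)nc1-c1ccc(c(Br)c1O)C)-[c:1]1[c:7]([CH3:8])nn([c:9]1[Cl:10])-c1ccccc1`. Next to the axis, C7 bears a methyl group, C9 bears a chlorine, N5 belongs to a fused ring and C4 bears a hydrogen.

I sort the rings. C1 belongs to a pyrazole ring, and one of its ring nitrogens carries a phenyl group. C6 belongs to the pyrimidine half of a fused bicycle, and N5 is an atom shared at the ring fusion. The pyrazole half of that bicycle holds N3, bonded to N5, then a carbon with an amino group, then a carbon with an azo link to a chlorophenyl ring. On the pyrimidine half, the carbon beyond C4 carries a phenol ring with bromine and methyl groups. Those outer groups sit at the periphery, and I set them aside.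

What happens here is the passage of two joined aromatic rings through one plane. That gives me my questions. Which atoms pass each other when the rings line up? How far does the twist run at each stop? Which contact is tightest on each edge? Does the axis stretch, and do the outer angles open? What is the barrier, and does one end sit lower? Is every route through the plane counted?

I note where my numbers come from. The source of both energies and geometries is OrbMol v2, which is a neural network potential. Now I walk along the path. At the saddle point C7 faces C4 and C9 faces N5. At the transition state the twist of one ring against the other comes to 2°; it is about 55° in the first minimum and about 55° in the second minimum. The torsion C7-C1-C6-N5 is 179° in the transition structure. I add a note on the origin of the numbers. The potential imitates ωB97M-V with def2-TZVPD.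

Now the edges. H8 is one of the methyl hydrogens, and H4 is the ring hydrogen. On the edge where C7 faces C4, the closest contact at the transition state is H8···H4 at 1.97 Å. N3 is the ring neighbour of N5 on the fused side. On the edge where C9 faces N5, the closest contact at the transition state is Cl10···N3 at 2.84 Å. Next I check the axis and the angle on the chlorine side. At the saddle point C1-C6 stands at 1.48 Å; it is 1.46 Å in the first minimum and 1.46 Å in the second minimum. In the first minimum the angle C9-C1-C6 is 128°, at the transition state 135°, in the second minimum 129°.

Last come the energies. Values are gas-phase electronic energy, measured from the starting form. The path crosses a barrier of 11.1 kcal/mol. The path was followed from one initial conformer. Then I compare the ends. The end minus the start is 0.4 kcal/mol, too little to call one the lower. I close my account of the route here. A second flat form, C7 beside N5, was left out.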